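What does this step change in its ring, and what margin do I keep on a further step of its class?

Read the groups on and beside the reacting atoms off the drawing: `CN1[CH2:3][CH:6]=[C:5](O[Si](C)(C)C)[CH2:9]1>>Cn1[cH:3][cH:6][c:5](O[Si](C)(C)C)[cH:9]1.[H][H]`.

As drawn, from left to right, this step is a loss of dihydrogen from a five-membered ring (a 1,4-elimination across the ring).

On the left stands a ring of four carbons and one nitrogen, and that nitrogen carries a methyl group. C3 and C9 are the two ring carbons bonded to the nitrogen. Each is a methylene carbon: H3 sits on C3 and H9 on C9. The other ring neighbour of C3 is C6, which carries one hydrogen. The other ring neighbour of C9 is C5, which carries a trimethylsilyloxy group through its oxygen. The left-hand molecule is a silyl enol ether, with its double bond between C6 and C5.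

On the right stand two molecules. One is a pyrrole whose ring carbons C3, C6 and C9 each carry one hydrogen. The other is dihydrogen. The bond H3-H9 forms, while H3-C3 and C9-H9 break. In the ring, C3-C6 rises to a double bond, C5-C9 rises to a double bond, and C6-C5 drops to a single bond.

The geometries come from B3LYP-D3(BJ)/def2-SVP and stay the same at both levels; electronic energies in the gas phase are used throughout; a reaction energy is the difference between the separate, relaxed molecules of the two sides.

For this step the calculation gives a reaction energy of 7.6 kcal/mol at B3LYP/def2-SVP and of 9.3 kcal/mol at B3LYP-D3(BJ)/def2-SVP: a shift of +1.7 kcal/mol.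

In this class, with 210 steps counted, the median shift is +1.7 kcal/mol, with eight of ten between +1.4 kcal/mol and +2.1 kcal/mol; this step, one of those counted, lies inside that span.

With a further step of this class in hand, the estimate of the reaction energy at B3LYP-D3(BJ)/def2-SVP is the value at B3LYP/def2-SVP plus 1.7 kcal/mol, with a margin of 0.4 kcal/mol, that span's farthest reach from its median; it is the shift's spread that the margin measures: how near either level comes to the true value is another matter.

Worked on this step, 7.6 kcal/mol plus 1.7 kcal/mol makes 9.3 kcal/mol: the value at B3LYP-D3(BJ)/def2-SVP, to the tenth.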